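The forecaster pictured the step `C[Si](C)(C)[C@@:8]1(C)[CH:9]=[CH:1][C:7]1=O>>C[Si](C)(C)/[C:8](C)=[CH:9]/[CH:1]=[C:7]=O` as a stretching of the ring bond C7-C8. The step drawn here, read from left to right, is an electrocyclic ring opening of a cyclobutenone to a vinylketene.

As drawn, the four-membered ring holds C7, C1, C9 and C8. C7 carries the carbonyl oxygen, and C8 carries a methyl group and a trimethylsilyl group. One bond breaks, C7-C8. On the right-hand side C9-C8 and C7-C1 are drawn double, C1-C9 is drawn single, and C7 has become the middle carbon of a ketene.

The forecaster reasoned that the carbonyl at C7 would make the opening easier than in a plain cyclobutene. It expected the oxygen lone pairs and the growing ketene to ease the breaking bond, so the saddle point should come with less stretching. The forecaster argued that the silyl group would swing outward, and that this should trim the barrier somewhat. It expected the methyl group to be forced inward at a small cost. The forecaster concluded that the barrier should sit clearly under that of a bare cyclobutene opening. The conjugated vinylketene should make the step give off energy. From this the forecaster inferred a transition state central on the path. It guessed a figure for the barrier, and it guessed a figure for the C7-C8 distance at the saddle point.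

Now to the molecule as the calculation has it, beginning with the bond that has to go. The optimised ring has a C7-C8 distance of 1.57 Å at the reactant end of the path. The saddle point of the path has a C7-C8 distance of 2.13 Å at the transition state. The forecast of 2.08 Å for C7-C8 came out 0.05 Å too short, which counts as a hit.

Next comes the energy, which is what a chemist planning around this ring wants to see. Unless something else is named, an energy here is an electronic energy at PBE0-D3(BJ)/def2-TZVP on geometries from B3LYP-D3(BJ)/def2-SVP in the gas phase, and a barrier is counted from the minimum at the reactant end of the path. Seen from end to end, the step has a reaction energy in electronic energy between the minima at the two ends of the path at PBE0-D3(BJ)/def2-TZVP//B3LYP-D3(BJ)/def2-SVP in the gas phase that comes to -3.1 kcal/mol. The climb to the saddle point comes out as a 29.9 kcal/mol barrier in electronic energy above the minimum at the reactant end of the path at PBE0-D3(BJ)/def2-TZVP//B3LYP-D3(BJ)/def2-SVP in the gas phase. The blind forecast of 26.0 kcal/mol for the barrier in electronic energy above the minimum at the reactant end of the path at PBE0-D3(BJ)/def2-TZVP//B3LYP-D3(BJ)/def2-SVP in the gas phase came out 3.9 kcal/mol too low.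

That leaves the look of the saddle point itself. Bond orders are Wiberg bond orders in the IAO basis and charges are IAO charges, at B3LYP-D3(BJ)/def2-SVP. The ring bond that is breaking appears there as C7-C8 with a bond order of 0.41 at the transition state, and C7-C8 stands at 59% of its change in bond order. Around the rest of the chain stand C7-C1 with a bond order of 1.34, C9-C8 with a bond order of 1.31 and C1-C9 with a bond order of 1.43. The carbonyl carbon has a charge of 0.38 e on C7 at the reactant end of the path and a charge of 0.39 e on C7 at the transition state. Its partner in the breaking bond has a charge of -0.28 e on C8 at the reactant end of the path and a charge of -0.34 e on C8 at the transition state. Along the way from ring to open chain, the path runs in one stage. The blind forecast that the transition state would be central holds: the saddle point is central.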